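`C[CH:8]=[CH2:3].O[CH:4]([OH:2])[CH3:9]`

Which bonds have to be made and which broken, among H2-C3, C9-C8, O2-H2 and C4-C9, in the step `C[CH:8]=[CH2:3].O[CH:4]([OH:2])[CH3:9]>>O[CH:4]=[O:2].C[CH:8]([CH3:3])[CH3:9]`? What is called its class here: steps of two public data sets, computed anew, whose bonds form, break and change in order between the same elements and in the same pattern as this one's.

H2-C3 and C9-C8 are the two bonds to be made; O2-H2 and C4-C9 are the two to be broken. One reactant, `[CH2:3]=[CH:8]C`, is propene. Its alkene carbons are C8 and C3, joined by a double bond. C3 is the methylene end and bears two hydrogens, while C8 bears one hydrogen and an unlabelled methyl group. The other reactant, `[CH3:9][CH:4](O)[OH:2]`, is the hydrate of acetaldehyde, a diol with both hydroxyl groups on one carbon. That carbon is C4. It bears one hydrogen, the oxygen O2 with its hydrogen H2, a second hydroxyl group without a label, and the methyl carbon C9, which has three hydrogens of its own.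

In this step H2 passes from O2 to C3: O2-H2 breaks and H2-C3 forms. The methyl carbon C9 passes from C4 to C8: C4-C9 breaks and C9-C8 forms. C4-O2 rises to a double bond, and C8-C3 drops to a single bond. At the saddle point the reacting atoms H2, O2, C4, C9, C8 and C3 form a ring of six atoms. The products are formic acid, `[O:2]=[CH:4]O`, whose C4 bears O2, the unlabelled hydroxyl group and one hydrogen, and isobutane, `C[CH:8]([CH3:3])[CH3:9]`, whose C8 bears C3, C9, the unlabelled methyl group and one hydrogen. C3 now bears three hydrogens, the former H2 among them.

Both barriers are electronic energies in the gas phase, counted from the separated molecules, on geometries from B3LYP-D3(BJ)/def2-SVP. -0.9 kcal/mol: by so much this step's barrier moves from M06-2X/def2-TZVP, 83.3 kcal/mol, to ωB97M-V/def2-TZVP, 82.4 kcal/mol. In its class, 68 steps computed alike, the same change comes to -0.3 kcal/mol in the median and to between -1.1 kcal/mol and +1.4 kcal/mol in eight of ten: this step lies inside that span. The class's median move, -0.3 kcal/mol, is small: what counts on a next step of this class computed alike is the allowance: the barrier at M06-2X/def2-TZVP with the median added came within 1.7 kcal/mol of the barrier at ωB97M-V/def2-TZVP in eight of ten or more of these steps. On this step itself 83.3 kcal/mol with the median added gives 83.0 kcal/mol, 0.6 kcal/mol from the 82.4 kcal/mol at ωB97M-V/def2-TZVP: within that allowance; taken as it is, the barrier at M06-2X/def2-TZVP misses that at ωB97M-V/def2-TZVP by 0.9 kcal/mol; this step is one of the 68 steps counted.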